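What is the barrier of the step `C[C:8](=O)[NH:7]O[C:4](N)=[O:6]>>C[C:8](=O)[O:6][C@:4]1(N)O[NH:7]1`, and what do I allow for on a next step of its kind?

Start with the bonds: N7-C4 forms, C8-O6 forms, N7-C8 breaks, and C4-O6 drops to a single bond. The steps of its class are taken from two public data sets and computed anew: those in which the same pattern of bonds between the same elements forms, breaks and changes in order. Now take the reactant from one end of its chain to the other. A methyl group sits on C8, and C8 also bears a doubly bonded oxygen that has no label and keeps its place throughout. C8 is therefore the carbonyl carbon of an acetyl group, and that group is attached to N7 through an amide link. N7 bears one hydrogen, and its remaining single bond goes to a second unlabelled oxygen. That oxygen is joined to C4. C4 carries an amino group and the double bond to O6, so it is the carbonyl carbon of a carbamate group. Along the chain, four bonds lead from C8 to O6, and N7 and C4 are parted by the one oxygen. Both bonds of that oxygen stand in the reactant and in the product. Neither molecule carries a formal charge, and one molecule gives one molecule, with the same atoms on both sides.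

At the saddle point the reacting atoms N7, C4, O6 and C8 form a ring of four atoms.

In the product, N7-C4 closes a ring of three atoms with the unlabelled oxygen. C4 now bears that oxygen, N7, the amino group and O6, all by single bonds, and it is a stereocentre, drawn in one configuration. O6 now carries the acetyl group as an ester link, and N7 has its hydrogen and its two ring bonds.

Electronic energies in the gas phase, barriers from the minimum at the reactant end of the path; both levels on geometries from B3LYP-D3(BJ)/def2-SVP. Between B3LYP/def2-SVP and B3LYP-D3(BJ)/def2-SVP this step's barrier moves by -0.7 kcal/mol: from 75.5 kcal/mol to 74.8 kcal/mol. Over 96 steps of the class, computed alike, that change has a median of -0.3 kcal/mol; its middle eight tenths run from -1.0 kcal/mol to +0.2 kcal/mol: this step lies inside that span. The class's median move, -0.3 kcal/mol, is small: what counts on a next step of this class computed alike is the allowance: the barrier at B3LYP/def2-SVP with the median added came within 0.7 kcal/mol of the barrier at B3LYP-D3(BJ)/def2-SVP in eight of ten or more of these steps. For this step too the sum came within the allowance: 75.2 kcal/mol, 0.4 kcal/mol from its barrier at B3LYP-D3(BJ)/def2-SVP; without the median added the miss is 0.7 kcal/mol; this step is itself among the 96 steps counted.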